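The first reaction is `C/[CH:3]=[CH:12]\[CH:8](N)[O:5]O>>C[CH:3]([O:5]O)/[CH:12]=[CH:8]/N`; the second reaction is `[H]/[N:10]=[N:4]\C(C)C[CH:14](C)[OH:7]>>CC(C[C:14](C)=[O:7])[NH:4][NH2:10]`. Which has the higher barrier, the hydroperoxy shift along the carbon chain or the double hydrogen transfer from the alcohol to the diazene, and how wide is the gap between them in electronic energy and in free energy?

Start with the first reaction, reading the left side of the drawing atom by atom. A methyl group sits on C3, C3 is double-bonded to C12, and C12 is joined by a single bond to C8. C8 holds an amino group, one hydrogen and a hydroperoxy group, attached through O5. The outer oxygen of that group carries its hydrogen, and the oxygen-oxygen bond stays whole from one side of the drawing to the other. So the hydroperoxy group is what travels. On the right side O5 stands on C3, which now holds the methyl group, one hydrogen and the hydroperoxy group. C3-O5 forms and C8-O5 breaks in the same step. C12-C3 drops to a single bond and C8-C12 rises to a double bond, so the double bond has moved one carbon along the chain. Neighbour count, for my own bookkeeping: C3 starts with three neighbours and ends with four, C8 starts with four and ends with three. The amino group stays on C8, and what is new at the end is a nitrogen sitting directly on a carbon of the double bond. At the saddle point the reacting atoms C3, C12, C8 and O5 form a ring of four atoms.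

Now the second reaction. Its left side has a functional group at each end of a chain. At one end stands the diazene unit: N10 carries a hydrogen, and N4 is double-bonded to N10 and joined to a carbon that bears a methyl group. A methylene carbon links that carbon to C14. C14 bears a methyl group, the hydrogen H14 and the oxygen O7, and O7 carries H7 as the hydroxyl hydrogen. So the left side is a secondary alcohol and a diazene in one chain. On the right side both named hydrogens have gone over to nitrogen. N4-H14 forms, N10-H7 forms, C14-H14 breaks and O7-H7 breaks. C14-O7 rises to a double bond and N4-N10 drops to a single bond. What stands at the end is a ketone at C14 and a hydrazine group at the other end of the chain, with N10 now holding two hydrogens and N4 one. The carbons between the two groups stay as drawn. At the saddle point the reacting atoms C14, H14, N4, N10, H7 and O7 form a ring of six atoms.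

Side by side, the drawings share a few things. Neither molecule has a ring at either end, and both chains carry nitrogen, oxygen and methyl groups. In each reaction a double bond gives way at one place and a double bond appears at another. The differences are just as plain. The first reaction keeps its double bond between carbons, while the second trades a nitrogen-nitrogen double bond for a carbon-oxygen one. The first moves a group of heavy atoms, the second moves two hydrogens. The first holds an oxygen-oxygen bond, the second a nitrogen-nitrogen bond.

Worth writing down for the pair: in the second reaction a hydrogen is among the atoms whose bonds form or break, in the first reaction none is; both start from one molecule and end as one; the two are paired because their electronic barriers lie within 5.0 kcal/mol, their heavy atoms within three, they share no molecule and are not of one class.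

The hydrogens of the first reaction sit on the methyl group, the chain carbons, the amino nitrogen and the outer oxygen. Those of the second reaction sit on the two methyl groups, the chain carbons, the hydroxyl oxygen and N10.

All barriers here stand at ωB97M-V/def2-TZVP on geometries from B3LYP-D3(BJ)/def2-SVP in the gas phase; each barrier is counted from the minimum at the reactant end of the path. Temperature 298.15 K; zero-point and thermal terms from a frequency calculation at B3LYP-D3(BJ)/def2-SVP. The first reaction's barrier in kcal/mol: electronic energy 48.8; with zero-point energy 47.3; enthalpy 47.0; free energy (harmonic, 1 atm) 48.3; free energy (low modes after Grimme, 1 M) 47.9. The barrier of the second reaction, kind by kind, in kcal/mol: 52.7 (electronic energy), 49.1 (with zero-point energy), 48.1 (enthalpy), 50.7 (free energy, harmonic, 1 atm), 50.2 (free energy, low modes after Grimme, 1 M). A move of the standard state from 1 atm to 1 M changes neither free-energy barrier: one species goes in and one saddle point comes out in each reaction. Apart from the standard state, the last step moves the first reaction's barrier by -0.4 and the second's by -0.5 kcal/mol: the low modes' treatment after Grimme.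

The second reaction's barrier is the higher in both: by 3.9 kcal/mol in electronic energy and by 2.3 kcal/mol in free energy (low modes after Grimme, 1 M), a gap narrower by 1.6 kcal/mol. Zero-point energy changes the first reaction's barrier less the second's by +2.1, the step to enthalpy by +0.7, the step to free energy by -1.3 and the last step by +0.1 kcal/mol; a plus raises the first reaction's barrier against the second's. The largest of the four parts is that of zero-point energy; among pairs of this kind (a hydrogen at the changing bonds in one reaction alone; both from one molecule to one) chosen as this one is, computed alike, in which one step leads at all, it is that step in 74 of every 100; the parts of zero-point energy and of the step to free energy have opposite signs. Zero-point energy shifts the second reaction's barrier by -3.6 and the first reaction's by -1.5 kcal/mol; the lower of the two steps is the second reaction's.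

In the drawing C14-H14 breaks at the carbon that bears the hydroxyl group and a methyl group. Counted off the drawings, the first reaction has nine bonds to hydrogen at its start and the second twelve. Above 2,500 cm-1 the first reaction has nine modes in the reactant and nine at the saddle point, the second twelve and ten; in both the first count equals the number of bonds to hydrogen atoms; C14-H14 and O7-H7, the two bonds to hydrogen that break in the second reaction, stand beside two such modes that are missing at its saddle point; the first reaction has no bond to hydrogen that breaks and keeps every such mode. The first reaction's zero-point step has +0.4 from the modes above 2,500 cm-1 and -1.9 kcal/mol from all other modes together, the second's -9.5 and +5.9 kcal/mol: the part of the modes above 2,500 cm-1 is the lower in the second reaction. As in 79 of 100 pairs of this kind, the reaction with a hydrogen among the atoms whose bonds form or break has the lower zero-point step; this share is counted over all pairs of the kind, and asks only which zero-point step is the lower. The modes above 2,500 cm-1 are the stretches of the bonds to hydrogen; in the second reaction the two bonds to hydrogen that break have no such stretch at the saddle point, and these stretches' zero-point energy comes off the barrier; the modes above 2,500 cm-1 put 9.9 kcal/mol between the two zero-point steps, and all other modes together close 7.8 kcal/mol of that gap again.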